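The bonds to be made and broken go by the atom labels of the reaction as drawn: `C[N:4]=[N+:7]=[N-:8].CC[C:6]#[C:1]C(=O)OC>>CC[c:6]1[n:4](C)[n:7][n:8][c:1]1C(=O)OC`. The step drawn here, read from left to right, is a 1,3-dipolar cycloaddition of an azide to an alkyne. Two bonds have to be made, N4-C6 and N8-C1, and none of the drawn bonds breaks outright. The azide is methyl azide, `C[N:4]=[N+:7]=[N-:8]`, a chain of three nitrogens: N4 carries the methyl group, N7 stands in the middle with a formal plus charge, and N8 is the open end with a formal minus charge. N4-N7 and N7-N8 are both drawn as double bonds. The alkyne, `CC[C:6]#[C:1]C(=O)OC`, has a different group at each end of its triple bond C6-C1: C6 carries an ethyl group, and C1 carries the methyl ester group, bonded through its carbonyl carbon. The ester group and the ethyl group stay untouched as drawn. The labels pair the ends up: N4, with its methyl group, joins C6, with its ethyl group, and N8, the bare end of the azide, joins C1, with its ester. At the saddle point the reacting atoms N4, N7, N8, C1 and C6 form a ring of five atoms. The product, `CC[c:6]1[n:4](C)[n:7][n:8][c:1]1C(=O)OC`, is a triazole, a new ring of three nitrogens and two carbons, with N4-C6 and N8-C1 as its new bonds. In it N4 bears the methyl group, C6 the ethyl group and C1 the ester group, while N7 and N8 carry no substituent, and the formal charges of the azide are gone. Electronic energies in the gas phase, barriers from the separated molecules; both levels on geometries from B3LYP-D3(BJ)/def2-SVP. This step's barrier is 13.0 kcal/mol at B3LYP-D3(BJ)/def2-SVP and 17.8 kcal/mol at ωB97M-V/def2-TZVP: it moves by +4.8 kcal/mol. Of its class 125 steps are computed alike: for them that move has a median of +5.8 kcal/mol, and eight of ten lie between +5.1 kcal/mol and +6.7 kcal/mol: this step lies under the lower end of that span. What to allow for on a next step of this class computed alike: 0.9 kcal/mol around the barrier at B3LYP-D3(BJ)/def2-SVP with the class's median added, as in eight of ten or more of these steps. Held against this step: the sum, 18.8 kcal/mol, lies 1.0 kcal/mol from the barrier at ωB97M-V/def2-TZVP, 17.8 kcal/mol: outside the allowance.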